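`c1cc(c(cc1-c1ccccc1S(=O)(C)=O)F)[NH:9][C:12](=[O:1])[C@@H:4]1[N:14]([CH2:8][C@@H]([CH2:5]1)[OH:10])[C:3](=[O:6])[NH:13][c:2]1ccc(Cl)cc1`

The molecule holds a pyrrolidine ring, a chlorophenyl ring and a pair of benzene rings bonded directly to each other. N14 sits in the pyrrolidine ring with C4, C5, C8 and the carbon bearing hydroxyl O10. C4 carries the amide carbon C12, and its N9 joins the fluorinated benzene ring, whose partner bears a methylsulfonyl group. The urea carbon C3 links N14 to N13, and N13 carries the chlorophenyl ring.

`c1cc(c(cc1-c1ccccc1S(=O)(C)=O)F)[NH:9][C:12](=[O:1])[C@@H:4]1[N:14]([CH2:8][C@@H]([CH2:5]1)[OH:10])[C:3](=[O:6])[NH:13][c:2]1ccc(Cl)cc1`

The moving part is C3-N14, between the urea carbon and the ring nitrogen. No bond forms or breaks: this is a rotation around the bond from carbon to nitrogen in a urea. The atoms to watch are O6 on C3, H13 on N13, O1 on C12 and H9 on N9. The origin of coordinates and energies is OrbMol v2, a neural network potential.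

The forecaster saw the structures, the kind of step and a remark on the starting form, and no number. It reasoned that rotation broke the donation of the N14 lone pair into the carbonyl, a donation weaker than in a simple amide because N13 fed the same carbonyl and its aryl group only partly offset this. It added to the cost for the ring substituent on C4, which had to pass O6 or H13, and for any internal hydrogen bond that had to break on the way. At the start it placed C4 on the N13 side, with H13 reaching O1, and at the end it placed C4 on the O6 side, with H9 reaching O6, although the neighbouring fluorine partly engaged H9. It judged that these patterns nearly balanced and leaned towards the end, as the urea oxygen was the better acceptor. It also had N14 pyramidalise and the axis stretch at the transition state as double-bond character was lost.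

The measure is gas-phase electronic energy, from the starting minimum. The computation shows a barrier of 17.7 kcal/mol and 13.0 kcal/mol for the reverse step. The path began from one initial conformer. The end lies 4.7 kcal/mol above the start. The guess of 13.0 kcal/mol for the barrier lay 4.7 kcal/mol too low. For end minus start the forecast stood at -1.0 kcal/mol, 5.7 kcal/mol too low.

What happens at the axis itself? C3-N14 goes from 1.38 Å through 1.44 Å in the transition state to 1.38 Å. The guess of 1.45 Å for the axis at the transition state proved 0.01 Å too long. C8 and C4 trade places: C8 is on the side of O6 at the start, C4 at the end. At the saddle point the torsion O6-C3-N14-C8 comes to 76°; it is about 10° at the start and about -165° at the end. The torsion angle O6-C3-N14-C4 reads -51° in the transition structure, against about 160° at the start and about -15° at the end. At the transition state both groups on N14 lean toward O6, one on each face of the carbonyl plane. At the start the sum of the three bond angles at N14 is 355°, at the saddle point about 340°, at the end 355°. Just one of the two paths over the top was followed. C3-N13 passes from 1.37 Å through 1.36 Å at the saddle to 1.38 Å. At the transition state the departure from flat about C3-N13 comes to about 5°; it is about 5° at the start and about 0° at the end.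

Three distances track the contacts around the urea and the amide. H9···O10 is 1.9 Å at the start, 2.0 Å in the transition state and 3.2 Å at the end. H9···N14 passes from 3.0 Å through 3.1 Å at the transition state to 2.2 Å. The distance H13···O1 moves from 2.0 Å through 5.0 Å in the transition structure to 6.0 Å. The group joined through C12-C4 turns as well. The torsion N9-C12-C4-C5 reads -46° in the transition state, against about -40° at the start and about -120° at the end. OrbMol v2 was trained to match ωB97M-V in def2-TZVPD.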